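The first thought on seeing the structures goes to the ring that the two molecules close: `O=C[C:5]#[N+:1][S-:3].CC(C)(C)C(=O)[CH:4]=[CH2:8]>>CC(C)(C)C(=O)[C@@H:4]1[C:5](C=O)=[N:1][S:3][CH2:8]1`. As drawn, from left to right, this step is a 1,3-dipolar cycloaddition of a nitrile sulfide to an alkene. Partner A is `O=C[C:5]#[N+:1][S-:3]`, which bears N1, S3 and C5, and partner B is `[CH2:8]=[CH:4]C(=O)C(C)(C)C`, which bears C4 and C8. In partner A, S3 carries the formal negative charge and N1 the formal positive charge, N1 is triple-bonded to C5, and C5 bears a formyl group. Partner B is a vinyl ketone: C4 and C8 share the double bond, C8 is the terminal methylene end, and C4 carries the carbonyl group with its tert-butyl substituent. Two bonds must form, C5-C4 and S3-C8. C5-N1 is triple in partner A and double in the product, and C4-C8 drops to a single bond. No bond is drawn as breaking. The product is a five-membered ring holding one sulfur, one nitrogen and three carbons. Counting around it from C5 gives N1, S3, C8 and C4, and C4 joins back to C5. The formyl group stays on C5 and the ketone group on C4, so these two groups end up on neighbouring ring atoms. C4 becomes a stereocentre in the product.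

From these structures the forecaster reasoned that the nitrile sulfide would be a reactive partner and the alkene an activated one. It thought that the pivaloyl group on C4 would press against the formyl group on C5. It reasoned that a step joining two molecules would also pay in translational and rotational entropy. Both costs were expected to raise the free-energy barrier. The forecaster argued that the size of sulfur would make S3-C8 the longer forming bond in absolute terms. Both forming bonds should still be long at the transition state. From that the forecaster concluded that the transition state would be central.

The calculation's account starts with the energies. Barriers are counted from the separated molecules; unless something else is named they are given in free energy (low modes after Grimme, 1 atm), in the gas phase, at PBE0-D3(BJ)/def2-TZVP//B3LYP-D3(BJ)/def2-SVP. The whole transformation, from the two molecules to the ring, comes to a -40.0 kcal/mol reaction energy in free energy (low modes after Grimme, 1 atm) between the separate, relaxed molecules of the two sides at PBE0-D3(BJ)/def2-TZVP//B3LYP-D3(BJ)/def2-SVP in the gas phase. Solvent enters through continuum models, two for each of two solvents. Going from the gas phase to a conductor-like polarizable continuum model of toluene at B3LYP-D3(BJ)/def2-SVP, in electronic energy, raises the barrier, counted from the separated molecules, by 1.1 kcal/mol. Going from the gas phase to the SMD (solvation model based on density) continuum model of toluene at B3LYP-D3(BJ)/def2-SVP, in electronic energy, raises the barrier, counted from the separated molecules, by 2.4 kcal/mol. The second solvent is treated with the same pair of models. Going from the gas phase to a conductor-like polarizable continuum model of acetonitrile at B3LYP-D3(BJ)/def2-SVP, in electronic energy, raises the barrier, counted from the separated molecules, by 2.2 kcal/mol. Going from the gas phase to the SMD (solvation model based on density) continuum model of acetonitrile at B3LYP-D3(BJ)/def2-SVP, in electronic energy, raises the barrier, counted from the separated molecules, by 2.7 kcal/mol. The main question is how high the climb itself stands. On the geometries optimised at B3LYP-D3(BJ)/def2-SVP, the saddle point's and those of the minima on both sides, the barrier in free energy (low modes after Grimme, 1 atm) above the separated molecules in the gas phase comes to 15.9 kcal/mol at B3LYP-D3(BJ)/def2-SVP, 15.7 kcal/mol at B3LYP-D3(BJ)/6-31G(d), 15.2 kcal/mol at PBE0-D3(BJ)/def2-SVP, 19.7 kcal/mol at ωB97X-D/def2-SVP and 17.3 kcal/mol at PBE0-D3(BJ)/def2-TZVP. The blind forecast of 21.0 kcal/mol for the barrier in free energy (low modes after Grimme, 1 atm) above the separated molecules at PBE0-D3(BJ)/def2-TZVP//B3LYP-D3(BJ)/def2-SVP in the gas phase lies 3.7 kcal/mol over the calculated value. Along that climb, the path runs in one stage.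

The next question is how far apart the reacting atoms stand at the saddle point, one new bond at a time. The optimised saddle point has C5-C4 at 2.26 Å at the transition state. The forecast of 2.35 Å for C5-C4 is 0.09 Å longer than the calculated value and counts as a hit. On the sulfur side of the forming ring, the saddle point has S3-C8 at 2.66 Å. The forecast of 2.50 Å for S3-C8 is 0.16 Å shorter than the calculated value. These contacts close up as C5-C4 at 1.53 Å at the product end of the path and S3-C8 at 1.86 Å.

Orbital energies of the separate partners come next. Partner A has the HOMO of partner A at -6.8 eV at B3LYP-D3(BJ)/def2-SVP and the LUMO of partner A at -3.1 eV at B3LYP-D3(BJ)/def2-SVP. Partner B has the HOMO of partner B at -6.8 eV at B3LYP-D3(BJ)/def2-SVP and the LUMO of partner B at -1.7 eV at B3LYP-D3(BJ)/def2-SVP. The gap from the HOMO of partner B to the LUMO of partner A at B3LYP-D3(BJ)/def2-SVP, 3.7 eV, is smaller than the gap from the HOMO of partner A to the LUMO of partner B at B3LYP-D3(BJ)/def2-SVP, 5.1 eV. By bond order is meant the Wiberg bond order in the IAO basis, by charge the IAO charge, at B3LYP-D3(BJ)/def2-SVP. With charges counted this way, partner A has given up 0.06 e of charge at the transition state, and partner B has taken up 0.06 e of charge at the transition state. Bond orders then tell how far each bond has come on the way to the ring. The two new contacts appear in the optimised structure as C5-C4 with a bond order of 0.26 at the transition state and S3-C8 with a bond order of 0.30. The two bonds already present in the partners appear as C5-N1 with a bond order of 2.13 and C4-C8 with a bond order of 1.58. C5-C4 has made 27% of its change in bond order, and S3-C8 has made 30% of its change in bond order. S3-C8 and C5-C4 are about equally far along at the transition state. On average the two forming bonds stand at 28% of their change in bond order at the transition state. The blind forecast that the transition state would be central does not hold: the transition state is early.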